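Drawings come before claims. `[n:2]1[n:13][cH:11][cH:1][cH:5][cH:8]1>>[N:2]1=[N:13][C@@H:11]2[C@@H:5]3[C@H:8]1[C@H:1]23` is the first reaction; `[C-:7]#[O+:4].[H]/N=[C:14](/CN)[C:10]#N>>[H]/N=[C:14](/CN)[C:7](=[O:4])[C:10]#N` is the second reaction. Which of the two has the higher barrier, the folding of a pyridazine ring into a cage isomer or the insertion of carbon monoxide into a carbon-carbon bond of an imino nitrile, and is the answer the same in electronic energy and in free energy?

I take nothing on trust, and the place to begin checking is the atoms themselves. The first reaction has one molecule on the left, `[n:2]1[n:13][cH:11][cH:1][cH:5][cH:8]1`. It is pyridazine: a six-membered ring of two neighbouring nitrogen atoms and four carbon atoms, each carbon bearing one hydrogen. Going round the ring, the labels read N2, N13, C11, C1, C5, C8 and back to N2. The ring carries neither a substituent nor a formal charge. The product is `[N:2]1=[N:13][C@@H:11]2[C@@H:5]3[C@H:8]1[C@H:1]23`, and a count of its atoms gives the same two nitrogens, four carbons and four hydrogens: it is an isomer of what went in. Two bonds stand at the end which were absent at the start. C5-C11 forms across the ring, and C8-C1 forms across it too. No bond breaks: every ring bond of the pyridazine is still drawn in the product. What changes in the old bonds is how they are drawn. N2-N13 rises to a double bond. N13-C11, C11-C1, C8-N2, C5-C8 and C5-C1 each drop to a single bond. Every carbon now holds three ring neighbours and its hydrogen. The four carbons make two three-membered rings that share one edge, and the azo group bridges the two outer carbons. The shared edge joins C5 and C1; the carbons bound to nitrogen are C11 and C8.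

The second reaction has two molecules on the left. One is carbon monoxide, `[C-:7]#[O+:4]`, drawn with a triple bond, a negative formal charge on C7 and a positive one on O4. The other is `[H]/N=[C:14](/CN)[C:10]#N`. Its centre is C14, an imine carbon doubly bonded to a nitrogen that carries one hydrogen. C14 bears two further groups: an aminomethyl group, which is a methylene carrying a primary amine, and a cyano group whose carbon is C10. The product, `[H]/N=[C:14](/CN)[C:7](=[O:4])[C:10]#N`, keeps the imine, the aminomethyl group and the cyano group, yet C7 now stands between C14 and C10. C7-C14 forms, C7-C10 forms, and C14-C10 breaks. C7-O4 is drawn as a triple bond on the left and as a carbonyl double bond on the right, and both formal charges are gone. New on the right is a carbonyl group flanked by the imine carbon and the cyano carbon. Three of the four labelled atoms form a ring at the transition state, and C7-O4 lies outside it.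

Now the comparison, read off the drawings alone. Each reaction makes two new carbon-carbon bonds, each ends as a single molecule, and each has carbon-nitrogen multiple bonds at the start. Beyond these points the drawings part. The first reaction breaks no bond and the second reaction breaks one. The first reaction starts from one ring and ends with several fused rings; the second reaction has no ring drawn on either side. Oxygen and formal charges appear in the second reaction alone. In both, every hydrogen stays on the atom that held it. Counting what goes in, two molecules go into the second reaction, one into the first reaction; in neither is a hydrogen among the atoms whose bonds form or break.

The level is ωB97M-V/def2-TZVP on geometries from B3LYP-D3(BJ)/def2-SVP in the gas phase throughout; the first reaction's barriers are counted from the minimum at the reactant end of the path, the second's from the separated molecules. A frequency calculation at B3LYP-D3(BJ)/def2-SVP gives the zero-point and thermal terms; the temperature is 298.15 K. From electronic energy to free energy, the first reaction's barrier in kcal/mol reads 89.5 (electronic energy), 86.1 (zero-point energy added), 86.2 (enthalpy), 85.7 (free energy, harmonic, 1 atm), 85.7 (free energy, low modes after Grimme, 1 M). The second reaction's barrier in kcal/mol: electronic energy 74.8; with zero-point energy 74.2; enthalpy 73.8; free energy (harmonic, 1 atm) 83.5; free energy (low modes after Grimme, 1 M) 82.0. Moving the standard state from 1 atm to 1 M lowers the free-energy barrier by 1.9 kcal/mol at 298.15 K (RT ln 24.46) where two molecules become one saddle point, as in the second reaction, and leaves it as it is where one species goes in, as in the first reaction. The low modes' treatment after Grimme moves the first reaction's barrier by about 0.0 and the second's by about +0.3 kcal/mol in the last step, apart from the standard state.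

Back to ring folding against insertion: the first reaction's barrier is the higher in both: by 14.7 kcal/mol in electronic energy and by 3.7 kcal/mol in free energy (low modes after Grimme, 1 M), a gap narrower by 11.0 kcal/mol. With one pyridazine on one side and carbon monoxide plus the imino nitrile on the other, from enthalpy to free energy (harmonic, 1 atm) the second reaction's barrier shifts by +9.7 and the first reaction's by -0.5 kcal/mol; 10.2 kcal/mol lies between the two steps, and the higher one is the second reaction's. For the pyridazine, one molecule and still one structure at its saddle point, the first reaction: translation 0.0, rotation -0.3, vibrations -0.2 kcal/mol: together the step of -0.5 kcal/mol from enthalpy to free energy (harmonic, 1 atm). Where C7-C14 and C7-C10 form, two molecules are one structure at the saddle point; the calculation has the second reaction's step from enthalpy to free energy (harmonic, 1 atm), +9.7 kcal/mol, by its parts: +10.5 from translation, +2.8 from rotation, -3.6 kcal/mol from vibrations. Set side by side, translation and rotation, the motion of whole molecules, move the second reaction's barrier by +13.3 and the first reaction's by -0.3 kcal/mol: in the second reaction the vibrations give back a part of what the lost motion costs. Beyond the present pair, the step from enthalpy to free energy is the higher for the reaction from two molecules, as in 100 of 100 pairs of this kind. At the saddle point the two partners are one structure: what were free motions of two whole molecules are vibrations of one; that costs entropy, and so free energy at 298.15 K. Finally, ring folding and insertion each taken alone: the step that moves the barrier most is the step from electronic energy to electronic energy with zero-point energy in the first reaction (-3.4 kcal/mol) and the step from enthalpy to free energy (harmonic, 1 atm) in the second (+9.7 kcal/mol).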